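`CC(C)(C)/[CH:5]=[CH:4]/[CH2:1][Si:7](F)(F)F>>CC(C)(C)[C@H:5]([CH:4]=[CH2:1])[Si:7](F)(F)F`

`FC(F)(F)c1cccc(/[CH:5]=[CH:4]/[CH2:1][Si:7](F)(F)F)c1>>FC(F)(F)c1cccc([C@@H:5]([CH:4]=[CH2:1])[Si:7](F)(F)F)c1`

The two reactions drawn here belong to one class: read from left to right, each is a 1,3-silyl shift of an allylsilane.

The single change between the two structures is the group on C5: a tert-butyl group in the tert-butyl member, a 3-(trifluoromethyl)phenyl group in the 3-(trifluoromethyl)phenyl member. The rest of the two reactants is identical. Each reactant holds a chain of three carbons, C1, C4 and C5. C1 is a methylene carbon bonded to Si7, the silicon of a trifluorosilyl group, and C4 and C5 are joined by a trans double bond, each carrying one hydrogen. In both reactions the Si7-C5 bond forms and the Si7-C1 bond breaks. C4-C5 drops to a single bond, and C1-C4 rises to a double bond. The trifluorosilyl group thereby passes from one end of the three-carbon chain to the other, with its three fluorines still on Si7. The changed group sits directly on C5, an atom that gains a bond. In the tert-butyl member, the quaternary carbon of the group is bonded to C5. In the 3-(trifluoromethyl)phenyl member, a ring carbon is bonded to C5, and the trifluoromethyl group stands meta to that ring carbon. Each product is again an allylsilane, now with a terminal vinyl group made of C4 and C1. Its C5 is a stereocentre that carries hydrogen, Si7, C4 and the changed group.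

All barriers here are electronic energies in the gas phase; no structure is optimised anew for either level: the geometries are those of B3LYP-D3(BJ)/def2-SVP; a barrier means, for both members, the height above the reactant at its lowest located minimum; a gap is called only where it is larger than 1.0 kcal/mol. The tert-butyl member comes to a barrier of 48.0 kcal/mol at B3LYP/def2-SVP, the 3-(trifluoromethyl)phenyl member to one of 49.2 kcal/mol, a gap of 1.2 kcal/mol with the tert-butyl member as the lower. At B3LYP-D3(BJ)/def2-SVP, the tert-butyl member has a barrier of 45.8 kcal/mol and the 3-(trifluoromethyl)phenyl member one of 47.1 kcal/mol, a gap of 1.3 kcal/mol with the tert-butyl member as the lower. Between B3LYP/def2-SVP and B3LYP-D3(BJ)/def2-SVP the two barriers move by -2.2 kcal/mol (the tert-butyl member) and -2.1 kcal/mol (the 3-(trifluoromethyl)phenyl member); the 3-(trifluoromethyl)phenyl member's barrier less the tert-butyl member's makes a gap of +1.2 kcal/mol before the change and of +1.3 kcal/mol after, a move of 0.1 kcal/mol. Taking the counted pairs of the class together, 245 pairs of 186 reactions, the sizes of the moves have these medians: 2.0 kcal/mol for a barrier, 0.4 kcal/mol for a gap; for eight of ten gaps the move is 0.8 kcal/mol or less; 158 of the pairs have a gap that is called at B3LYP/def2-SVP: at B3LYP-D3(BJ)/def2-SVP the order is kept in 145 of these, turned round in none and too close to call in 13; this pair is one of those counted. With a further pair of the class in view, the gap at B3LYP-D3(BJ)/def2-SVP is usually found within 0.8 kcal/mol of the gap at B3LYP/def2-SVP; against a gap's 0.4 kcal/mol, a barrier's own median move is 2.0 kcal/mol: twice as much or more; how true either level is lies outside these numbers. This pair's gap moves by 0.1 kcal/mol, within the 0.8 kcal/mol that eight of ten keep; the tert-butyl member has the lower barrier at B3LYP/def2-SVP and at B3LYP-D3(BJ)/def2-SVP alike: the order holds.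

How often such an estimate holds was counted on some computed cases of the class; for further cases it may hold less often.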